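`c1cc[c:7]([O:5]/[CH:9]=[N:2]/C2OCCO2)cc1`

C7-N2 forms and C7-O5 breaks in this step: `c1cc[c:7]([O:5]/[CH:9]=[N:2]/C2OCCO2)cc1>>c1cc[c:7]([N:2](C2OCCO2)[CH:9]=[O:5])cc1`. The step drawn here, read from left to right, is a Chapman rearrangement. The molecule on the left is a phenyl formimidate: ring carbon C7 is tied to oxygen O5, O5 to carbon C9, and C9 to nitrogen N2. The molecule on the right is a formamide with the phenyl ring on N2. New on the product side is C7-N2, between the ring carbon and the nitrogen. Gone from it is C7-O5, between that ring carbon and the oxygen. C7 changes partner across the three-atom chain O5, C9, N2. Along that chain, C9-N2 drops to a single bond and O5-C9 rises to a double bond. The two molecules are isomers, and neither carries a formal charge as drawn. C7 belongs to a phenyl ring with no substituent on it beyond this one link. C9 carries a hydrogen. N2 carries a dioxolanyl group. That group is a five-membered ring of three carbons and two oxygens, joined through the carbon between the two oxygens. Geometries, harmonic frequencies and energies are all computed at B3LYP-D3(BJ)/def2-SVP in the gas phase; a reaction energy here is the product side's energy less the reactant side's, taken between the reactant and the product, each at its lowest located minimum; in this class one molecule becomes another. This step has an electronic reaction energy of -20.9 kcal/mol; with zero-point energy it stands at -20.7 kcal/mol: a correction of +0.2 kcal/mol. Zero-point energy is what vibrations hold even at absolute zero; no molecule is gained or lost here, so the correction reflects stiffer or softer vibrations, not more or fewer of them. For the 14,077 computed steps of whatever class in which one molecule becomes another, the largest with 26 non-hydrogen atoms, the corrections centre on a median of 0.0 kcal/mol, with four in five between -0.9 kcal/mol and +1.8 kcal/mol; a step of an unknown class can go by its electronic reaction energy alone, give or take 1.8 kcal/mol. The 151 steps counted for this class have their median correction at +0.6 kcal/mol, and four in five of the corrections lie between +0.3 kcal/mol and +0.8 kcal/mol; this step's own correction lies under that range. The class's rule gives a further step's reaction energy with zero-point energy as its electronic reaction energy plus 0.6 kcal/mol, give or take 0.3 kcal/mol, as far as that range reaches from the median; such a margin covers the correction alone and says nothing of how accurate either reaction energy is. This step by the coarser rule: -20.9 kcal/mol unchanged, against -20.7 kcal/mol from the calculation, a gap of 0.2 kcal/mol, inside that rule's margin of 1.8 kcal/mol. Worked with the class's median, -20.9 kcal/mol plus 0.6 kcal/mol comes to -20.3 kcal/mol, 0.4 kcal/mol from the computed -20.7 kcal/mol, outside the class's margin of 0.3 kcal/mol; on this step the rule by the count of molecules is the closer of the two.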